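Notes to self on a four-centre step. What the forecaster could see: the two reactants `[H]/[N:1]=[C:8](\C)N` and `C[C:5](=O)[NH2:6]`, the single product `C[C:5](=O)[C:8](C)(N)[NH:1][NH2:6]`, the list of bonds that change, the level and the medium. What it could not see: any length, any bond order, any energy from the calculation.

Reading the structures myself. C5 is the carbonyl carbon of the second reactant and carries a methyl group and N6. C8 carries a methyl group and an amino group and is double-bonded to N1. Between reactants and product, C5-C8 forms, N6-N1 forms and C5-N6 breaks. In the drawing C8-N1 drops to a single bond. The four labelled atoms make a ring of four at the transition state.

Now the forecast, shortened. The forecaster reasoned that neither new bond pairs a good nucleophile with a good electrophile. It reasoned that both carbons to be joined were electrophilic centres, and that the two nitrogens both carry lone pairs and should repel each other. The forecaster pictured a nearly square four-centre arrangement with poor orbital overlap, and it thought that this alone argued for a very high barrier. The forecaster argued that the breaking amide bond was strengthened by delocalisation of the nitrogen lone pair into the carbonyl group, so that its loss should be costly. It reasoned that the new carbon-carbon bond would repay only part of that cost, since the new nitrogen-nitrogen bond was thought to be weak. The forecaster concluded that the transition state would be late, with the carbon-carbon distance expected to be longer than a full single bond. The breaking amide bond was expected to be stretched past its usual length and largely broken.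

Then the calculation, geometry before energy. The four-membered ring at the saddle point shows C5-C8 at 1.81 Å and N6-N1 at 1.91 Å and C5-N6 at 1.59 Å at the transition state. For everything that follows on bonding, bond orders are Wiberg bond orders in the IAO basis and charges are IAO charges, at B3LYP-D3(BJ)/def2-SVP on the data set's geometries. On the forming carbon-carbon bond: C5-C8 has made 64% of its change in bond order at the transition state. On the nitrogen-nitrogen bond: N6-N1 has made 55% of its change in bond order. On the amide bond: C5-N6 has made 35% of its change in bond order. Comparing the two bonds at C5: C5-C8 is further along than C5-N6 at the transition state. For the two new bonds side by side, the bond order of C5-C8 at the transition state, 0.58, and that of N6-N1, 0.55, are about the same. The former double bond appears as C8-N1 with a bond order of 1.19 at the transition state. As an overall figure, on average the three forming and breaking bonds stand at 51% of their change in bond order, and the calculation gives a synchronicity of 0.84 at the transition state. The charges around the ring are 0.38 e on C5 at the transition state, -0.39 e on N6 and -0.29 e on N1, with 0.15 e on C8.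

Energies next, and the convention for my own later reading: the level is B3LYP-D3/TZVP in the gas phase and the energies are given in electronic energy, unless something else is named; a barrier is counted from the separate reactants, each as the data set optimised it on its own. The saddle point and the energies, at B3LYP-D3/TZVP, come from the RGD1 data set, which assigned the saddle point to this reaction with a trained classifier and reports no path followed from it at a DFT level; ours, on the data set's geometries, are the bond orders and charges, at B3LYP-D3(BJ)/def2-SVP. For the forward direction the calculation gives a barrier of 92.0 kcal/mol in electronic energy at B3LYP-D3/TZVP in the gas phase (above the separate reactants, each as the data set optimised it on its own). Between the two sides it gives a reaction energy of 33.9 kcal/mol in electronic energy at B3LYP-D3/TZVP in the gas phase (between the molecules of the two sides, each as the data set optimised it on its own). For the way back it gives a reverse barrier of 58.1 kcal/mol in electronic energy at B3LYP-D3/TZVP in the gas phase (above the product as the data set optimised it on its own).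

Verdicts, item by item. On the height of the barrier: the blind forecast of 62.0 kcal/mol for the barrier in electronic energy at B3LYP-D3/TZVP in the gas phase (above the separate reactants, each as the data set optimised it on its own) came out 30.0 kcal/mol too low. On the new carbon-carbon distance: the blind forecast of 2.05 Å for C5-C8 at the transition state came out 0.24 Å too long. On the amide bond distance: the forecast of 1.90 Å for C5-N6 came out 0.31 Å too long. On the position of the transition state: the blind forecast that the transition state would be late does not hold: this is a central transition state.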